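The forecaster could see the two drawn structures, `C=[CH:4][C:3](C)(C[CH:2]=[O:9])[NH2:8]` and `[H]/[N:8]=[C:3](\C)C[CH:2]([OH:9])[CH:4]=C`, the list of bonds that change, and the method to be used. It could see no energy, no length and no bond order from the calculation.

What do the structures say by themselves? The reactant carries a vinyl group, a methyl group and an amino group on C3, and a methylene links C3 to the aldehyde carbon C2. In the product the vinyl carbon C4 sits on C2. C3-C4 breaks and C2-C4 forms. The hydrogen H8 moves as well: N8-H8 breaks and O9-H8 forms. C3-N8 rises to a double bond, and C2-O9 drops to a single bond. The atoms C4, C3, N8, H8, O9 and C2 close a ring of six atoms at the transition state.

How did the forecaster get from there to its guesses? The forecaster pictured all the electrons moving around the ring in one motion. It reasoned that the stronger bond of hydrogen to oxygen would offset the exchange of the carbonyl double bond for an imine double bond. The forecaster concluded that the reaction should be close to thermoneutral, so the transition state should sit near the middle of the path. The forecaster thought that moving a carbon from its old carbon neighbour to a new carbon neighbour in the same motion should be costly, and it thought that the tether and the polar carbonyl would take something off that cost. The forecaster expected the new carbon-carbon contact to be still long at the saddle point. It expected the hydrogen to stand roughly midway between nitrogen and oxygen, so that its distance to oxygen would be somewhat above that of a normal hydroxyl group.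

Where does the migrating carbon stand at the saddle point? The optimised structure has C2-C4 at 1.92 Å at the transition state, against C2-C4 at 1.51 Å at the product end of the path. On this distance, the blind forecast of 2.15 Å for C2-C4 at the transition state came out 0.23 Å too long. The bond that C4 leaves is found as C3-C4 at 2.16 Å, starting from C3-C4 at 1.52 Å at the reactant end of the path.

Where is the hydrogen? The calculation places O9-H8 at 1.73 Å at the transition state and N8-H8 at 1.05 Å. For comparison, the reactant has N8-H8 at 1.02 Å at the reactant end of the path. The blind forecast of 1.30 Å for O9-H8 at the transition state came out 0.43 Å too short.

What moves in the mode that crosses the saddle point? The structure has a single imaginary frequency of 610i cm-1. Within that mode, C2-C4 makes up 43% of the stretching of the four forming and breaking bonds in the imaginary mode, and N8-H8 makes up 2% of the stretching of the four forming and breaking bonds in the imaginary mode.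

How high is the climb? One convention applies: unless something else is named, an energy here is an electronic energy at ωB97M-V/def2-TZVP on geometries from B3LYP-D3(BJ)/def2-SVP in the gas phase, and a barrier is counted from the minimum at the reactant end of the path. The saddle point lies at a 60.0 kcal/mol barrier in electronic energy above the minimum at the reactant end of the path at ωB97M-V/def2-TZVP//B3LYP-D3(BJ)/def2-SVP in the gas phase. As to this height, the blind forecast of 36.0 kcal/mol for the barrier in electronic energy above the minimum at the reactant end of the path at ωB97M-V/def2-TZVP//B3LYP-D3(BJ)/def2-SVP in the gas phase came out 24.0 kcal/mol too low. The two ends of the path are separated by a 0.7 kcal/mol reaction energy in electronic energy between the minima at the two ends of the path at ωB97M-V/def2-TZVP//B3LYP-D3(BJ)/def2-SVP in the gas phase.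

How far have the four bonds come? A word on the measure: bond orders are Wiberg bond orders in the IAO basis and charges are IAO charges, at B3LYP-D3(BJ)/def2-SVP. For the carbon pair, C2-C4 stands at 52% of its change in bond order at the transition state and C3-C4 stands at 66% of its change in bond order. For the hydrogen pair, O9-H8 stands at 13% of its change in bond order and N8-H8 stands at 16% of its change in bond order. Across the set, the four forming and breaking bonds have made 37% of their change in bond order on average. In sequence, along the path C2-C4 changes before O9-H8, and along the path C3-C4 changes before N8-H8.

Where on the path does the transition state lie? Here the blind forecast that the transition state would be central does not hold: this is an early transition state.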